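`COC(=O)[CH:5]=[N+:1]=[N-:7].c1cc(C[C:6]#[CH:2])co1>>COC(=O)[C@@H:5]1[N:1]=[N:7][CH:2]=[C:6]1Cc1ccoc1`

`CC[CH:5]=[N+:1]=[N-:7].c1cc(C[C:6]#[CH:2])co1>>CC[C@@H:5]1[N:1]=[N:7][CH:2]=[C:6]1Cc1ccoc1`

The two reactions shown share their class: either one, taken from left to right as drawn, is a 1,3-dipolar cycloaddition of a diazo compound to an alkyne.

The same alkyne stands on the left-hand side of the methoxycarbonyl member and of the ethyl member: a furan ring joined through a methylene carbon to C6, with C6 joined by a triple bond to the terminal carbon C2. Beside it stands a diazo compound built on the chain C5, N1, N7. As drawn, C5 is doubly bonded to N1 and N1 doubly bonded to N7, with a formal positive charge on N1 and a formal negative charge on N7; C5 carries one hydrogen and the group that varies. The right-hand side of each reaction is a single molecule with a five-membered ring, which runs C5, N1, N7, C2, C6.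

Two bonds form, in both reactions alike: C5-C6 and N7-C2. As drawn, no bond between two atoms is lost. C5-N1 drops to a single bond, and C6-C2, a triple bond on the left-hand side, is a double bond on the right-hand side. The formal charges on N1 and N7 are absent from the right-hand side.

The one group changed is the substituent on C5: a methoxycarbonyl group, attached through its carbonyl carbon, in the methoxycarbonyl member, and an ethyl group, attached through its methylene carbon, in the ethyl member. On the left-hand side this group sits directly on C5, the end of the diazo chain and an atom whose bonds change. On the right-hand side it sits on C5 again, now a ring carbon bonded to N1 and to C6.

A reaction energy is, for both members, the difference between the separate, relaxed molecules of the two sides, left-hand side subtracted from right-hand side; a difference of 1.0 kcal/mol or less is too close to call; above that, the lower reaction energy is the more negative or less positive one; the level B3LYP-D3(BJ)/def2-SVP and electronic energy are common to the four reaction energies; the structures of reactants and products were optimised once, in the gas phase, and both media use them.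

In the gas phase the methoxycarbonyl member shows a reaction energy of -48.1 kcal/mol, the ethyl member one of -58.6 kcal/mol: the ethyl member is lower in reaction energy by 10.5 kcal/mol.

The methoxycarbonyl member has a reaction energy of -48.5 kcal/mol in a conductor-like polarizable continuum model of acetonitrile, the ethyl member one of -59.8 kcal/mol; the difference comes to 11.3 kcal/mol, and the lower value belongs to the ethyl member.

The ethyl member's reaction energy less the methoxycarbonyl member's equals the energy of an exchange on paper, in which the ethyl member's reaction runs forwards and the methoxycarbonyl member's backwards.

The methoxycarbonyl member's reaction energy shifts by -0.4 kcal/mol between the gas phase and the conductor-like model of acetonitrile; the ethyl member's shifts by -1.2 kcal/mol; the difference reads -10.5 kcal/mol in the gas phase and -11.3 kcal/mol in the conductor-like model of acetonitrile and so changes by 0.8 kcal/mol.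

From 315 reactions of this class 329 pairs were formed and counted: one reaction energy shifts by 1.0 kcal/mol and a pair's difference by 0.6 kcal/mol (median sizes); in eight pairs out of ten the difference changes by 1.6 kcal/mol at most; for the 261 pairs that can be ranked in the gas phase, the ranking in the conductor-like model of acetonitrile is the same in 227, reversed in none and too close to call in 34; that count includes this pair.

If a further pair from the class is to be judged, the difference in the conductor-like model of acetonitrile can be put equal to the one in the gas phase, a rule that is off by 1.6 kcal/mol or less eight times out of ten; in 227 of the 261 ranked pairs the lower member stays the same; the 0.6 kcal/mol of a difference compares with 1.0 kcal/mol for a reaction energy on its own: larger, though not double; the counts compare one setting with the other and give no verdict on the continuum model.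

The rule, applied to this pair, misses by 0.8 kcal/mol, within the 1.6 kcal/mol allowed; in the gas phase as in the conductor-like model of acetonitrile, the lower reaction energy belongs to the ethyl member.

How often such an estimate holds was counted on some computed cases of the class; for further cases it may hold less often.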